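`CC(=O)O/[CH:4]=[CH:8]/[CH:7]=[CH:9]/C.O=C[CH:2]=[CH2:1]`

Six atoms make up the ring in which the bonds change at the saddle point: C4, C8, C7 and C9 of the diene `CC(=O)O/[CH:4]=[CH:8]/[CH:7]=[CH:9]/C`, and C1 and C2 of `O=C[CH:2]=[CH2:1]`. C4 carries the acetoxy group and C9 a methyl group. C2 carries the aldehyde group, while C1 is the methylene end. Two bonds form, C9-C1 and C4-C2. C7-C8 rises to a double bond. C8-C4, C9-C7 and C1-C2 each drop to a single bond. The drawn product is `CC(=O)O[C@H:4]1[CH:8]=[CH:7][C@@H:9](C)[CH2:1][C@@H:2]1C=O`, a ring of six carbon atoms in which the acetoxy, methyl and aldehyde groups stand on C4, C9 and C2. The transition state is exo, with the aldehyde carbonyl group s-cis to the C1-C2 double bond.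

The saddle point and the minima on both sides were optimised at B3LYP-D3(BJ)/def2-SVP in the gas phase. Every other level in this discussion is a single point on those geometries. A barrier is always a barrier at some level, and this case allows three plain questions. How high is the barrier at each level? How large is the reaction energy at each? By how much does each single point differ from the geometry's own level?

For the answers, what follows is electronic energy at B3LYP-D3(BJ)/def2-SVP in the gas phase wherever nothing else is named, with each barrier counted from the separated molecules. The reference for this saddle point is a barrier in electronic energy above the separated molecules at B3LYP-D3(BJ)/def2-SVP in the gas phase that comes to 11.7 kcal/mol. On the geometries already in hand, the next single point gives a barrier in electronic energy above the separated molecules at B3LYP-D3(BJ)/def2-TZVP//B3LYP-D3(BJ)/def2-SVP in the gas phase that comes to 16.2 kcal/mol. The single point after it yields a barrier in electronic energy above the separated molecules at PBE0-D3(BJ)/def2-TZVP//B3LYP-D3(BJ)/def2-SVP in the gas phase that comes to 13.7 kcal/mol. Then comes a barrier in electronic energy above the separated molecules at M06-2X/def2-TZVP//B3LYP-D3(BJ)/def2-SVP in the gas phase that comes to 18.2 kcal/mol. The series closes with a barrier in electronic energy above the separated molecules at ωB97M-V/def2-TZVP//B3LYP-D3(BJ)/def2-SVP in the gas phase that comes to 19.1 kcal/mol.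

Now the energy between the two sides of the step. The calculation gives a reaction energy of -41.3 kcal/mol in electronic energy between the separate, relaxed molecules of the two sides at B3LYP-D3(BJ)/def2-SVP in the gas phase. Taking the levels in the same order, there is next a reaction energy of -33.7 kcal/mol in electronic energy between the separate, relaxed molecules of the two sides at B3LYP-D3(BJ)/def2-TZVP//B3LYP-D3(BJ)/def2-SVP in the gas phase. Beside it stands a reaction energy of -44.6 kcal/mol in electronic energy between the separate, relaxed molecules of the two sides at PBE0-D3(BJ)/def2-TZVP//B3LYP-D3(BJ)/def2-SVP in the gas phase. Then comes a reaction energy of -41.2 kcal/mol in electronic energy between the separate, relaxed molecules of the two sides at M06-2X/def2-TZVP//B3LYP-D3(BJ)/def2-SVP in the gas phase. The remaining single point has a reaction energy of -44.3 kcal/mol in electronic energy between the separate, relaxed molecules of the two sides at ωB97M-V/def2-TZVP//B3LYP-D3(BJ)/def2-SVP in the gas phase.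

That leaves the third question, taken once more level by level. In electronic energy in the gas phase, the change from B3LYP-D3(BJ)/def2-SVP to B3LYP-D3(BJ)/def2-TZVP//B3LYP-D3(BJ)/def2-SVP raises the barrier, counted from the separated molecules, by 4.5 kcal/mol. For the next level, in electronic energy in the gas phase, the change from B3LYP-D3(BJ)/def2-SVP to PBE0-D3(BJ)/def2-TZVP//B3LYP-D3(BJ)/def2-SVP raises the barrier, counted from the separated molecules, by 2.0 kcal/mol. For the level after that, in electronic energy in the gas phase, the change from B3LYP-D3(BJ)/def2-SVP to M06-2X/def2-TZVP//B3LYP-D3(BJ)/def2-SVP raises the barrier, counted from the separated molecules, by 6.5 kcal/mol. And for the remaining level, in electronic energy in the gas phase, the change from B3LYP-D3(BJ)/def2-SVP to ωB97M-V/def2-TZVP//B3LYP-D3(BJ)/def2-SVP raises the barrier, counted from the separated molecules, by 7.4 kcal/mol.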